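`C=C/[CH:6]=[N+:7](\C)[CH2-:1].CO[C:2]#[CH:5]>>C=C[C@@H:6]1[N:7](C)[CH2:1][C:2](OC)=[CH:5]1`

`C=C/[CH:6]=[N+:7](\C)[CH2-:1].Cl[C:2]#[CH:5]>>C=C[C@@H:6]1[N:7](C)[CH2:1][C:2](Cl)=[CH:5]1`

One class holds both reactions shown: taken from left to right as drawn, either one is a 1,3-dipolar cycloaddition of an azomethine ylide to an alkyne.

The methoxy member and the chloro member share one left-hand component, the azomethine ylide, in which N7 carries a formal positive charge and is double-bonded to C6, C1 carries a formal negative charge, and a vinyl group stands on C6. Its partner on the left-hand side is in each case an alkyne, with a triple bond between C2 and C5 and a hydrogen on C5. The right-hand side of each reaction is a single uncharged molecule containing a five-membered ring made up of C6, N7, C1, C2 and C5. Two bonds form: C6-C5 and C1-C2. C6-N7, double on the left, is a single bond on the right, and C5-C2, triple on the left, is a double bond on the right. One group differs: the methoxy member has a methoxy group, bonded through its oxygen, and the chloro member has a chlorine atom. On both sides of each reaction that group stands directly on C2, itself an atom whose bonds change: on the left at one end of the triple bond, on the right on the ring carbon that holds the new C1-C2 bond and the double bond to C5.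

Both reaction energies are defined alike: the difference between the separate, relaxed molecules of the two sides, with the left-hand side subtracted; the four reaction energies are computed at B3LYP-D3(BJ)/def2-SVP for the gas phase; neither kind of energy has structures of its own: structures and harmonic frequencies are those of B3LYP-D3(BJ)/def2-SVP; a difference of 1.0 kcal/mol or less is too close to call; above that, the lower reaction energy is the more negative or less positive one; the zero-point-corrected energy of a molecule is its electronic energy together with what its harmonic vibrations hold at absolute zero.

In electronic energy, -87.9 kcal/mol is computed as the reaction energy of the methoxy member, -84.7 kcal/mol as that of the chloro member: a difference of 3.2 kcal/mol, and the methoxy member lies lower.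

In the zero-point-corrected energy the methoxy member shows a reaction energy of -82.7 kcal/mol, the chloro member one of -79.9 kcal/mol; the two differ by 2.8 kcal/mol, with the methoxy member the lower.

The chloro member's reaction energy less the methoxy member's equals the energy of an exchange on paper, in which the chloro member's reaction runs forwards and the methoxy member's backwards.

As the kind of energy changes, the methoxy member's reaction energy shifts by +5.2 kcal/mol, the chloro member's by +4.8 kcal/mol; that takes the difference from +3.2 kcal/mol to +2.8 kcal/mol: a change of 0.4 kcal/mol.

For this class the count runs over 545 pairs, which draw on 374 reactions: a reaction energy shifts by 4.8 kcal/mol in the median, a difference by 0.3 kcal/mol (sizes only); eight in ten differences change by 0.7 kcal/mol at most; a lower member is named in electronic energy in 468 pairs; in the zero-point-corrected energy that member stays lower in 458, gives way in none, and the call is too close in 10; this pair is part of that count.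

If the pair is a new one of this class, carry the difference in electronic energy over unchanged; eight times out of ten the difference in the zero-point-corrected energy lies within 0.7 kcal/mol of that; the lower member stays the lower in 458 of 468 pairs that can be ranked; for a single reaction energy the median shift is 4.8 kcal/mol, two times the difference's 0.3 kcal/mol or more; what is measured is the change of the kind of energy, not the error of the harmonic treatment.

In this pair the difference changes by 0.4 kcal/mol, within the rule's 0.7 kcal/mol; the methoxy member stays the lower member, in electronic energy and in the zero-point-corrected energy.

How often such an estimate holds was counted on some computed cases of the class; for further cases it may hold less often.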